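Problem. Consider `[H]/[N:4]=[N:8]/C.[CH3:2][CH2:7][CH3:9]>>C[N:8]([NH2:4])[CH3:9].[CH2:2]=[CH2:7]`, in which the diazene `[H]/N=N/C` and propane `CCC` give `CN(C)N` and ethylene `C=C`. How high is the barrier, and which of the two new bonds to nitrogen has come further at the transition state? The convention is this: unless something else is named, an energy here is an electronic energy at B3LYP-D3/TZVP in the gas phase, and a barrier is counted from the separate reactants, each as the data set optimised it on its own. The RGD1 data set gives the energies, at B3LYP-D3/TZVP; ours, on the set's geometries, are the bond orders and charges, at B3LYP-D3(BJ)/def2-SVP; the set assigned the saddle point to this reaction with a trained classifier, and it reports no path followed from it at a DFT level.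

Solution. What has to be known to begin with is which bonds change, and the drawn structures answer that. In propane H2 sits on C2, C2 is bonded to C7, and C7 carries the methyl carbon C9. In the hydrazine product the former H2 sits on N4 and C9 on N8. So N4-H2 forms and C9-N8 forms, while H2-C2 breaks and C9-C7 breaks. C7-C2 rises to a double bond in ethylene, and N8-N4 drops to a single bond. The reacting atoms N4, H2, C2, C7, C9 and N8 close a ring of six atoms at the transition state.

What would one demand of such a saddle point? The forecaster reasoned that a hydrogen bridges two centres with ease, thanks to its spherical orbital. A methyl carbon, it reasoned, would have to bind on both sides through a directional orbital and should become an uncomfortable five-coordinate centre. The forecaster thought that the carbon-carbon bond of propane is strong and unpolarised, and that no substituent would stabilise the developing charges. It expected a reaction energy close to zero, so the barrier should be intrinsic and should exceed that of a transfer of hydrogen alone. For the geometry, the forecaster pictured the methyl carbon between its two partners with a long forming bond to nitrogen. It expected the hydrogen transfer to be the more advanced one, so that the breaking bond to hydrogen should be stretched.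

How high is the climb, then? The calculation gives a barrier of 85.8 kcal/mol in electronic energy at B3LYP-D3/TZVP in the gas phase (above the separate reactants, each as the data set optimised it on its own). On this height: the blind forecast of 74.0 kcal/mol for the barrier in electronic energy at B3LYP-D3/TZVP in the gas phase (above the separate reactants, each as the data set optimised it on its own) was 11.8 kcal/mol too low. What of the balance between the two sides? The calculation gives a 10.2 kcal/mol reaction energy in electronic energy at B3LYP-D3/TZVP in the gas phase (between the molecules of the two sides, each as the data set optimised it on its own). At this level, the calculation thus puts the reaction further uphill than was forecast. For the back reaction it gives a 75.6 kcal/mol reverse barrier in electronic energy at B3LYP-D3/TZVP in the gas phase (above the separate products, each as the data set optimised it on its own).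

Where do the four atoms pairs stand at the saddle point? The geometry there has N4-H2 at 1.11 Å and C9-N8 at 2.35 Å and H2-C2 at 1.62 Å and C9-C7 at 2.21 Å at the transition state. On the methyl carbon and its nitrogen: the forecast of 2.15 Å for C9-N8 was 0.20 Å too short. On the hydrogen and the carbon it leaves: the forecast of 1.40 Å for H2-C2 was 0.22 Å too short.

Distances alone cannot compare a bond to hydrogen with a bond to carbon, so a common measure is needed. For that measure, the charges are IAO charges and the bond orders are of Wiberg's kind, in the IAO basis, at B3LYP-D3(BJ)/def2-SVP on the data set's geometries. On the hydrogen transfer: H2-C2 has made 78% of its change in bond order at the transition state, and N4-H2 has made 75% of its change in bond order. On the methyl transfer: C9-C7 has made 51% of its change in bond order, and C9-N8 has made 34% of its change in bond order. For the two new bonds to nitrogen, the bond order of N4-H2 at the transition state, 0.68, is larger than that of C9-N8, 0.35. As for the two bonds that change their order within the ring, the calculation gives C7-C2 with a bond order of 1.47 at the transition state and N8-N4 with a bond order of 1.43.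

The answer: a barrier of 85.8 kcal/mol in electronic energy at B3LYP-D3/TZVP in the gas phase (above the separate reactants, each as the data set optimised it on its own); N4-H2 further along than C9-N8 at the transition state.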